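`C[C:9]#[N+:1][CH2-:2].C[C:3]#[C:4]c1cccnc1>>C[C:9]1=[N:1][CH2:2][C:3](C)=[C:4]1c1cccnc1`

`[CH:9]#[N+:1][CH2-:2].C[C:3]#[C:4]c1cccnc1>>C[C:3]1=[C:4](c2cccnc2)[CH:9]=[N:1][CH2:2]1`

The two reactions drawn here belong to one class: read from left to right, each is a 1,3-dipolar cycloaddition of a nitrile ylide to an alkyne.

Both reactions share the same alkyne and the same reacting atoms. The alkyne has a carbon-carbon triple bond between C3 and C4; C3 bears a methyl group, and C4 bears a pyridine ring, joined through a ring carbon that is separated from the ring nitrogen by one carbon atom. The nitrile ylide is a chain of three atoms, C9, N1 and C2: C9 is triply bonded to N1, which carries a formal positive charge, and N1 is singly bonded to C2, a methylene end with a formal negative charge. Two bonds form, C9-C4 and C2-C3, and no bond breaks. C4-C3 drops to a double bond, the triple bond between C9 and N1 becomes a double bond, and the formal charges disappear. The one group that is changed sits on C9, an end of the new bond C9-C4: the methyl member has a methyl group there, the hydrogen member a hydrogen atom. Each product is a neutral five-membered ring of C9, N1, C2, C3 and C4, with C2 as its methylene carbon.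

Both media use one set of geometries, optimised in the gas phase; electronic energy and the level B3LYP-D3(BJ)/def2-SVP apply to every barrier here; a barrier means, for both members, the height above the separated molecules; which barrier is the lower is said only for gaps over 1.0 kcal/mol. In the gas phase one finds a barrier of 6.1 kcal/mol for the methyl member and of 9.3 kcal/mol for the hydrogen member: the methyl member has the lower barrier, by 3.2 kcal/mol. The barriers in a conductor-like polarizable continuum model of acetonitrile are 7.6 kcal/mol for the methyl member and 10.9 kcal/mol for the hydrogen member; the gap is 3.3 kcal/mol, and the lower barrier is the methyl member's. With the change of medium the methyl member's barrier moves by +1.5 kcal/mol and the hydrogen member's by +1.6 kcal/mol; with its sign, as the hydrogen member's barrier less the methyl member's, the gap reads +3.2 kcal/mol and then +3.3 kcal/mol: a move of 0.1 kcal/mol. For the 136 pairs counted in this class, which 153 reactions make up, a barrier's move has a median size of 1.8 kcal/mol, a gap's move one of 0.5 kcal/mol, and eight of ten gaps move by no more than 0.9 kcal/mol; of the 99 pairs whose gap is called in the gas phase, the order in the conductor-like model of acetonitrile is the same in 89, the reverse in none and too close to call in 10; this pair is one of those counted. Should a further pair of this class come up, the gap in the conductor-like model of acetonitrile is usually found within 0.9 kcal/mol of the gap in the gas phase; the barriers themselves move at least twice as far: 1.8 kcal/mol in the median against 0.5 kcal/mol; none of these numbers says how accurate the continuum model is. Worked on this pair: a move of 0.1 kcal/mol, within the allowance of 0.9 kcal/mol; and the order stands: the lower barrier is the methyl member's in the gas phase and in the conductor-like model of acetonitrile.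

How often such an estimate holds was counted on some computed cases of the class; for further cases it may hold less often.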